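Student: What has to happen to the bonds in `FC(F)[C:2]#[N+:9][S-:5].COC[C:1](c1ncco1)=[O:8]>>COC[C@:1]1(c2ncco2)[C:2](C(F)F)=[N:9][S:5][O:8]1`, and how do I estimate its reaction energy?

Tutor: Start with what has to be made: C2-C1 and S5-O8, two new bonds. What has to give way lies in C2-N9 and C1-O8. As drawn, from left to right, this step is a 1,3-dipolar cycloaddition of a nitrile sulfide to a carbonyl group. This way round is one of two ways in which these two partners could add; calculation alone does not settle which way such partners take in an experiment.

The nitrile sulfide, `FC(F)[C:2]#[N+:9][S-:5]`, is an overall neutral molecule drawn with separated charges: N9 carries the formal plus charge and S5, the end atom, carries the formal minus charge. C2 is triple-bonded to N9 and carries a difluoromethyl group. The other partner, `COC[C:1](=[O:8])c1ncco1`, is a ketone: C1 is double-bonded to O8 and carries a methoxymethyl group and an oxazole ring, attached through the ring carbon between its nitrogen and its oxygen. The product side holds one molecule, `COC[C@@:1]1(c2ncco2)[O:8][S:5][N:9]=[C:2]1C(F)F`, with both formal charges gone. There, C2-C1 joins the nitrile carbon to the carbonyl carbon, and S5-O8 joins the sulfur end to the carbonyl oxygen. C1-O8 drops to a single bond, and C2-N9 drops to a double bond. The new ring has five members: two carbons, a nitrogen, a sulfur and an oxygen. C1 is a stereocentre in the product, drawn as one configuration.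

The class is one in which two molecules become one; the geometries, the harmonic frequencies and the energies all come from one level, B3LYP-D3(BJ)/def2-SVP in the gas phase; both reaction energies are differences between the separate, relaxed molecules of the two sides, product side less reactant side. The correction of this step is +2.6 kcal/mol: its reaction energy is -22.3 kcal/mol in electronic energy and -19.7 kcal/mol with zero-point energy. Every vibration keeps some energy even at absolute zero, its zero-point energy; two molecules end as one, so free motion has turned into further vibrations, and the product side holds more zero-point energy. Taking every class together, over 22,029 computed steps in which two molecules become one, none larger than 28 non-hydrogen atoms, the middle one of the corrections is +4.5 kcal/mol; four in five stay between +3.4 kcal/mol and +5.6 kcal/mol; without a class to go by, the estimate is the electronic reaction energy plus 4.5 kcal/mol, give or take 1.1 kcal/mol. That count is mostly of cycloadditions, though, and a whole class of any kind can lie outside its margin. In this class by itself 63 steps are counted: a median correction of +3.7 kcal/mol, with four in five from +3.1 kcal/mol to +4.6 kcal/mol; this step's own correction lies under that range. For a further step of the class: add 3.7 kcal/mol to its electronic reaction energy to obtain the one with zero-point energy; margin 0.9 kcal/mol, that range's farthest reach from its median; such a margin covers the correction alone and says nothing of how accurate either reaction energy is. Worked on this step, the rule by the count of molecules gives -17.8 kcal/mol; computed: -19.7 kcal/mol; 1.9 kcal/mol apart, outside the count's margin of 1.1 kcal/mol. By the class's median, -22.3 kcal/mol plus 3.7 kcal/mol, the estimate for this step is -18.6 kcal/mol: a gap of 1.1 kcal/mol to the computed -19.7 kcal/mol, outside the class's margin of 0.9 kcal/mol; the nearer estimate is the class's. On the same geometries the more reliable ωB97M-V/def2-TZVP gives this step an electronic reaction energy of -33.8 kcal/mol.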